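The forecaster could see the two structures, the bonds that change, the level and the medium; it could see no number of the calculation.

The reaction as drawn is `C1C[N+:5]([O-:7])=[CH:4]C1.CN(C)C(=O)C[C:8]#[CH:2]>>CN(C)C(=O)C[C:8]1=[CH:2][O:7][N:5]2CCC[C@H:4]21`. As drawn, from left to right, this step is a 1,3-dipolar cycloaddition of a nitrone to an alkyne. Partner A is `[O-:7][N+:5]1=[CH:4]CCC1`, which bears C4, N5 and O7, and partner B is `[CH:2]#[C:8]CC(=O)N(C)C`, which bears C2 and C8.

What can be read off these drawings? Partner A is a five-membered ring. In it N5 carries O7 and is double-bonded to C4, and three methylene carbons lead from C4 back to N5. O7 holds a negative formal charge and N5 a positive one. Partner B is a terminal alkyne: C2 bears a hydrogen, and C8 is joined to a methylene, which is joined in turn to the dimethylamide group. Two new bonds form, C4-C8 and O7-C2, and C4-N5 drops to a single bond. C8-C2 is drawn triple on the left and double on the right. The product, `CN(C)C(=O)C[C:8]1=[CH:2][O:7][N:5]2CCC[C@@H:4]12`, holds two fused five-membered rings. C4, C8, C2, O7 and N5 are the members of the new ring.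

How high should the climb be? The forecaster reasoned that an amide one methylene away from C8 could not conjugate with the triple bond. It judged the alkyne weakly activated. It thought that joining substituted C8 to substituted C4 would cost some energy. The forecaster expected a barrier pushed above the lowest values by both points.

How long should the forming bonds be at the transition state? The forecaster expected the two lengths to lie close together. It reasoned that the carbon-oxygen bond would be marginally the longer.

Where on the path should the transition state stand? The forecaster concluded that it would be central, about midway between the reactants and the finished ring.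

Now to the calculation, which locates a saddle point for this step, with a single imaginary frequency of 427i cm-1. How high does it lie? Energies are given in electronic energy at PBE0-D3(BJ)/def2-TZVP//B3LYP-D3(BJ)/def2-SVP in the gas phase and a barrier is counted from the separated molecules, unless something else is named. For the height itself, the barrier in electronic energy above the separated molecules in the gas phase, always with the saddle point and the minima on both sides as optimised at B3LYP-D3(BJ)/def2-SVP, comes to 5.9 kcal/mol at B3LYP-D3(BJ)/def2-SVP, 8.1 kcal/mol at M06-2X/6-31G(d), 13.2 kcal/mol at M06-2X/def2-TZVP, 8.2 kcal/mol at ωB97X-D/def2-SVP and 10.0 kcal/mol at PBE0-D3(BJ)/def2-TZVP. The blind forecast of 16.5 kcal/mol for the barrier in electronic energy above the separated molecules at PBE0-D3(BJ)/def2-TZVP//B3LYP-D3(BJ)/def2-SVP in the gas phase was 6.5 kcal/mol too high.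

What lies at the far end of the path? The step closes with a reaction energy that comes to -50.7 kcal/mol in electronic energy between the separate, relaxed molecules of the two sides at PBE0-D3(BJ)/def2-TZVP//B3LYP-D3(BJ)/def2-SVP in the gas phase.

What does reaching the transition-state shape cost each partner? The electronic distortion energy of partner A at B3LYP-D3(BJ)/def2-SVP in the gas phase, 13.3 kcal/mol, and that of partner B, 13.0 kcal/mol, are about the same. Against this stands an electronic interaction energy of -20.5 kcal/mol between the two distorted partners at the transition state at B3LYP-D3(BJ)/def2-SVP in the gas phase.

Which pair of frontier orbitals lies closer? Partner A has the HOMO of partner A at -5.8 eV at B3LYP-D3(BJ)/def2-SVP and the LUMO of partner A at -0.4 eV at B3LYP-D3(BJ)/def2-SVP. Partner B has the HOMO of partner B at -6.7 eV at B3LYP-D3(BJ)/def2-SVP and the LUMO of partner B at 0.3 eV at B3LYP-D3(BJ)/def2-SVP. The gap from the HOMO of partner A to the LUMO of partner B at B3LYP-D3(BJ)/def2-SVP, 6.1 eV, and the gap from the HOMO of partner B to the LUMO of partner A at B3LYP-D3(BJ)/def2-SVP, 6.3 eV, are about the same.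

How long are the forming bonds at the transition state? The optimised structure has C4-C8 at 2.23 Å at the transition state. The forecast of 2.22 Å for C4-C8 was 0.01 Å too short, which counts as a hit. On the oxygen side the structure shows O7-C2 at 2.03 Å. The forecast of 2.26 Å for O7-C2 was 0.23 Å too long. The product has C4-C8 at 1.51 Å at the product end of the path and O7-C2 at 1.35 Å.

The remaining questions need a definition: by bond order is meant the Wiberg bond order in the IAO basis, by charge the IAO charge, at B3LYP-D3(BJ)/def2-SVP.

Do the two new bonds move as one along the path? Along the path the bonds change in one stage. Along the path C4-C8 and O7-C2 change together. In the motion across the saddle point, the split is this close: of the stretching of the two forming bonds in the imaginary mode, C4-C8 makes up 56%, and of the stretching of the two forming bonds in the imaginary mode, O7-C2 makes up 44%.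

Does charge pass between the partners? Partner A has given up 0.07 e of charge at the transition state, and partner B has taken up 0.07 e of charge at the transition state.

How far have the bonds come at the transition state? The structure carries C4-C8 with a bond order of 0.33 at the transition state and O7-C2 with a bond order of 0.36. The bonds already in place carry C4-N5 with a bond order of 1.37, O7-N5 with a bond order of 1.23 and C8-C2 with a bond order of 2.46. At the transition state, C4-C8 and O7-C2 are about equally far along. On average the two forming bonds stand at 33% of their change in bond order at the transition state. The blind forecast that the transition state would be central does not hold: the transition state is early.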